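In `C=[C:1](C(C)N)[N+:3]#[C-:2]>>C=[C:1](C(C)N)[C:2]#[N:3]`, the alkene carbon C1 bears an isocyano group, bonded through N3, and an aminoethyl group, and a double bond joins C1 to a terminal methylene group. Sorted by what happens to the bonds, this step stands with steps that start from one molecule, from a public data set, recomputed at one level, in which likewise a carbon-carbon bond forms and a carbon-nitrogen bond breaks. The sorting looks at the changing bonds and at which of them share an atom, at nothing beyond in the molecule; the members hold up to 10 non-hydrogen atoms. Within the isocyano group, a triple bond joins N3 to C2; N3 carries a formal positive charge and C2, the terminal atom, a formal negative charge. C2 has no other neighbour and bears no hydrogen. The carbon of the aminoethyl group that stands on C1 is saturated and bears a methyl group, a primary amino group and one hydrogen. The reactant is open-chain, and reactant and product are isomers, each with seven non-hydrogen atoms. The C1-N3 bond breaks and the C1-C2 bond forms. Both changing bonds share C1, and their other ends, C2 and N3, are the two atoms of the isocyano group. In the product, `C=[C:1]([C:2]#[N:3])C(C)N`, C1 bears a cyano group through C2, N3 is the terminal atom, bonded to C2 alone, and neither atom carries a formal charge. In this class one molecule passes through the saddle point; its barriers here are measured from the minimum at the reactant end of the path, at B3LYP-D3(BJ)/def2-SVP, on that level's own geometries and harmonic frequencies, the gas ideal at 1 atm, 298.15 K. Zero-point energy, thermal enthalpy and entropy all change on the way up; the first two changes, and minus the temperature times the third, make the electronic barrier a free energy of activation. This step's barrier is 41.1 kcal/mol in electronic energy and 39.6 kcal/mol in free energy: a correction of -1.5 kcal/mol. Counted over 135 of the class's steps, the correction has a median of -1.6 kcal/mol; the middle four fifths reach from -3.1 kcal/mol to -0.2 kcal/mol; the step told here lies inside that range. With only the electronic barrier of a further step in hand: take off 1.6 kcal/mol, keep 1.5 kcal/mol as margin; at least four of five counted steps lay inside. Applied here the rule yields 39.5 kcal/mol, the calculation 39.6 kcal/mol; that leaves 0.1 kcal/mol, which is inside the margin.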